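How high does this one step stand? I write it down: `C[C:7]([O:3][C@H:8]1[C@H:2](O)[C@H](On2cc(c3c(ncnc23)N)C(=S)N)O[C@@H]1CO)=[O:6]>>[O:3]=[C:7]([OH:6])C.c1nc2c(c(N)n1)c(cn2O[C@@H]1O[C@@H]([CH:8]=[C:2]1O)CO)C(N)=S`. In kind, the step is a loss of acetic acid from an acetate.

I read the reactant. It holds a five-membered ring with one oxygen in it. C8 carries the acetate through O3. C7 carries O3, the carbonyl oxygen O6 and a methyl group. C2 is bonded to C8 and bears H2 and a hydroxyl group. The other ring neighbour of C8 bears a hydroxymethyl group. The other ring neighbour of C2 bears an oxygen joined to a ring nitrogen of a fused bicycle.

Now the bonds. O6-H2 forms. O3-C8 breaks, and C2-H2 breaks. C7-O6 becomes single. C7-O3 rises to a double bond, and so does C8-C2. Two molecules stand on the right: acetic acid and the ring with its new double bond.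

I have three questions for the saddle point. How long is each of these three bonds there? Does H2 stand closer to C2 or to O6? How far has each bond changed?

I need reference lengths. For the two breaking bonds I note O3-C8 measuring 1.44 Å in the path's first minimum and a C2-H2 distance of 1.09 Å at the reactant end. For the forming bond I note O6-H2 at 0.98 Å at the path's end.

Now the saddle point. It shows an O6-H2 distance of 1.33 Å and O3-C8 at 1.97 Å and C2-H2 at 1.31 Å in the transition structure.

I want bond orders next, and one note comes with them: the Wiberg bond orders are those of GFN2-xTB. The three bonds in question carry a bond order of 0.35 for O6-H2 in the transition state, a bond order of 0.34 for O3-C8 and a bond order of 0.45 for C2-H2. Around C7 and in the ring I read a bond order of 1.43 for C7-O6, a bond order of 1.46 for C7-O3 and a bond order of 1.29 for C8-C2.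

Back to the height. For this, numbers mean gas-phase free energy (298 K, 1 atm, low modes after Grimme), counted from the minimum on the reactant side. Both geometries and energies are those of a neural network potential, OrbMol v2. The potential imitates ωB97M-V with def2-TZVPD. The electronic energies were corrected by a small network taught on like steps at the potential's target DFT level. The step costs an activation barrier of 45.6 kcal/mol. The path began from one initial conformer.

Where does it finish? The calculation closes the step with a reaction energy that comes to -2.0 kcal/mol from start to end of the path, where the products remain together as one complex. Thermal terms come from the uncorrected potential.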